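`C[CH:4]=[N+:5]=[N-:3].COC(=O)[C:7]1=[CH:2]C(=O)C=CC1=O`

Two bonds have to be made in this step, C4-C2 and N3-C7, and the drawn reaction `C[CH:4]=[N+:5]=[N-:3].COC(=O)[C:7]1=[CH:2]C(=O)C=CC1=O>>COC(=O)[C@:7]12C(=O)C=CC(=O)[C@H:2]1[C@H:4](C)[N:5]=[N:3]2` marks their atoms. As drawn, from left to right, this step is a 1,3-dipolar cycloaddition of a diazo compound to an alkene. The diazo partner is diazoethane, `C[CH:4]=[N+:5]=[N-:3]`: its carbon C4 carries a methyl group and one hydrogen and is double-bonded to the central nitrogen N5, which bears the formal positive charge, while the end nitrogen N3 bears the formal negative charge. The other partner, `COC(=O)[C:7]1=[CH:2]C(=O)C=CC1=O`, is a benzoquinone with a methyl ester on its six-membered ring. That ring has two carbon-carbon double bonds, and the one that reacts is C2-C7. C7 carries the ester group and is bonded to a ring carbonyl carbon; C2 carries one hydrogen and is bonded to the other ring carbonyl carbon. The second ring double bond lies between two unlabelled carbons and is drawn unchanged in the product. C4 joins C2, the carbon with the hydrogen, and N3 joins C7, the carbon with the ester group. Nothing breaks as drawn: C4-N5 drops to a single bond, and C2-C7 drops to a single bond. N5-N3 is drawn as a double bond on both sides of the arrow, and the formal charges are gone. New in the product `COC(=O)[C@@:7]12[N:3]=[N:5][C@@H:4](C)[C@@H:2]1C(=O)C=CC2=O` is a five-membered ring of C7, C2, C4, N5 and N3, fused to the six-membered ring along C2-C7. C7 now bears the ester group and N3 and has no hydrogen, C2 keeps its hydrogen, and C4 keeps its methyl group and hydrogen. C7, C2 and C4 are drawn as stereocentres. On geometries from B3LYP-D3(BJ)/def2-SVP throughout: electronic energies in the gas phase, with barriers from the complex of the two partners. The two molecules first bind to a complex that lies 11.7 kcal/mol below them at B3LYP-D3(BJ)/def2-SVP; the saddle point lies above that complex and 5.8 kcal/mol below the separated molecules: hence the barriers here count from the complex. The depth of the complex is no sharp number here: in a double-zeta basis close partners borrow each other's basis functions, and that lowers both the complex and the transition state by a few kcal/mol against the separated molecules. At B3LYP-D3(BJ)/def2-SVP this step's barrier is 5.9 kcal/mol, at B3LYP-D3(BJ)/def2-TZVP 6.3 kcal/mol: a move by +0.4 kcal/mol. Of its class 674 steps are computed alike: for them that move has a median of +1.0 kcal/mol, and eight of ten lie between +0.4 kcal/mol and +1.7 kcal/mol: this step lies at the lower edge of that span. Add the class's median to a barrier at B3LYP-D3(BJ)/def2-SVP: in eight of ten or more of these steps the sum lay within 0.7 kcal/mol of the barrier at B3LYP-D3(BJ)/def2-TZVP; on a next step of the class allow for as much. This step's own sum, 6.9 kcal/mol, misses its barrier at B3LYP-D3(BJ)/def2-TZVP by 0.6 kcal/mol: within the allowance; without the median added the miss is 0.4 kcal/mol; this step is one of the 674 steps counted.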